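What does "the barrier" mean for the addition of `C=C[O-]` to `C=CC(=O)NC`, and how high is it?

In `[CH2:3]=[CH:9][O-:5]` the formal negative charge sits on O5, O5 is bonded to C9, and C9 is double-bonded to the methylene end C3. In `CN[C:6](=O)[CH:4]=[CH2:1]` the methylene end C1 is double-bonded to C4, and C4 carries C6, the carbon of an amide group with a methylamino nitrogen. C3-C1 is the new bond. C9-O5 and C4-C6 rise to double bonds, while C3-C9, C1-C4 and the amide C=O drop to single bonds, and the negative charge ends on the oxygen at C6.

The forecaster reasoned that C3 should be a strong carbon nucleophile. It reasoned that the nitrogen lone pair would reduce the electrophilicity of C1. Moving the compact oxygen charge into the larger amide enolate should cost some solvation. For the reaction energy, the forecaster argued that the new sigma bond should make the step favourable. It argued that the less stabilised charge and lost solvation would offset part of that gain, and it concluded that the step would still run downhill.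

Unless something else is named, an energy here is an electronic energy at ωB97M-V/def2-TZVP on geometries from B3LYP-D3(BJ)/ma-def2-SVP (with p functions on hydrogen) in a conductor-like polarizable continuum model of dimethyl sulfoxide, and a barrier is counted from the separated molecules; the geometries were optimised in that medium too. For this saddle point the calculation gives a 13.5 kcal/mol barrier in electronic energy above the separated molecules at ωB97M-V/def2-TZVP//B3LYP-D3(BJ)/ma-def2-SVP (with p functions on hydrogen) in a conductor-like polarizable continuum model of dimethyl sulfoxide. The blind forecast of 14.0 kcal/mol for the barrier in electronic energy above the separated molecules at ωB97M-V/def2-TZVP//B3LYP-D3(BJ)/ma-def2-SVP (with p functions on hydrogen) in a conductor-like polarizable continuum model of dimethyl sulfoxide was 0.5 kcal/mol too high, which counts as a hit. Between the two sides of the step stands a reaction energy of -4.6 kcal/mol in electronic energy between the separate, relaxed molecules of the two sides at ωB97M-V/def2-TZVP//B3LYP-D3(BJ)/ma-def2-SVP (with p functions on hydrogen) in a conductor-like polarizable continuum model of dimethyl sulfoxide. On the energy of the whole step, the blind forecast of -6.0 kcal/mol for the reaction energy in electronic energy between the separate, relaxed molecules of the two sides at ωB97M-V/def2-TZVP//B3LYP-D3(BJ)/ma-def2-SVP (with p functions on hydrogen) in a conductor-like polarizable continuum model of dimethyl sulfoxide was 1.4 kcal/mol too low, which counts as a hit.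

The other kinds of energy start from that bare electronic barrier. Zero-point energy is the vibrational energy that a molecule keeps even at absolute zero. With this term included, the saddle point has a 14.7 kcal/mol barrier in electronic energy with zero-point energy above the separated molecules at ωB97M-V/def2-TZVP//B3LYP-D3(BJ)/ma-def2-SVP (with p functions on hydrogen) in a conductor-like polarizable continuum model of dimethyl sulfoxide. Enthalpy comes next, with a 14.3 kcal/mol barrier in enthalpy above the separated molecules at ωB97M-V/def2-TZVP//B3LYP-D3(BJ)/ma-def2-SVP (with p functions on hydrogen) in a conductor-like polarizable continuum model of dimethyl sulfoxide. The harmonic treatment of free energy yields a 25.4 kcal/mol barrier in free energy (harmonic, 1 atm) above the separated molecules at ωB97M-V/def2-TZVP//B3LYP-D3(BJ)/ma-def2-SVP (with p functions on hydrogen) in a conductor-like polarizable continuum model of dimethyl sulfoxide. Treating the low modes after Grimme brings a 26.3 kcal/mol barrier in free energy (low modes after Grimme, 1 atm) above the separated molecules at ωB97M-V/def2-TZVP//B3LYP-D3(BJ)/ma-def2-SVP (with p functions on hydrogen) in a conductor-like polarizable continuum model of dimethyl sulfoxide. A change of standard state in the harmonic treatment leads to a 23.5 kcal/mol barrier in free energy (harmonic, 1 M) above the separated molecules at ωB97M-V/def2-TZVP//B3LYP-D3(BJ)/ma-def2-SVP (with p functions on hydrogen) in a conductor-like polarizable continuum model of dimethyl sulfoxide. That standard state with the Grimme treatment of low modes leads to a 24.4 kcal/mol barrier in free energy (low modes after Grimme, 1 M) above the separated molecules at ωB97M-V/def2-TZVP//B3LYP-D3(BJ)/ma-def2-SVP (with p functions on hydrogen) in a conductor-like polarizable continuum model of dimethyl sulfoxide.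

The last thing to vary is the electronic method on fixed geometries. On the geometries optimised at B3LYP-D3(BJ)/ma-def2-SVP (with p functions on hydrogen), the saddle point's and those of the minima on both sides, the barrier in electronic energy above the separated molecules in a conductor-like polarizable continuum model of dimethyl sulfoxide comes to 8.2 kcal/mol at B3LYP-D3(BJ)/ma-def2-SVP (with p functions on hydrogen), 9.1 kcal/mol at B3LYP-D3(BJ)/def2-TZVP, 12.8 kcal/mol at ωB97X-D/def2-TZVP and 13.5 kcal/mol at ωB97M-V/def2-TZVP.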